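Which groups sit on the reacting atoms of `[CH:5]#[N+:7][S-:6].CCS(=O)(=O)[C:2]#[N:4]>>CCS(=O)(=O)[c:2]1[s:6][n:7][cH:5][n:4]1`? C2 bears the ethylsulfonyl group, bonded through its sulfur, and C5 bears a single hydrogen. N4 and S6 are terminal atoms with no substituent of their own, and N7 stands between C5 and S6.

The step drawn here, read from left to right, is a 1,3-dipolar cycloaddition of a nitrile sulfide to a nitrile.

What are the two molecules on the left? The nitrile sulfide is a chain of three heavy atoms, with a triple bond C5-N7, a formal positive charge on N7 and a formal negative charge on S6. The nitrile is a sulfone: its sulfur carries two oxygens, an ethyl group and C2, and C2 is joined to N4 by a triple bond.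

What stands on the right? The product is one uncharged molecule with a five-membered ring. Its ring atoms run S6, N7, C5, N4, C2, and C2 closes back to S6.

Which bonds differ between the two sides? C5-N4 and S6-C2 are the two new bonds, and no bond breaks. C5-N7 and N4-C2, each triple on the left, are double in a Kekulé drawing of the product.

The geometries come from B3LYP-D3(BJ)/def2-SVP and stay the same at both levels; each reaction energy is taken between the separate, relaxed molecules of the two sides; electronic energies in the gas phase are used throughout. This step's reaction energy is -57.6 kcal/mol at B3LYP/def2-SVP and -64.2 kcal/mol at B3LYP-D3(BJ)/def2-SVP; that is a shift of -6.6 kcal/mol. For this class (61 counted steps), the same change of level shifts the reaction energy by -7.0 kcal/mol in the median, by -7.8 kcal/mol to -5.9 kcal/mol in eight of ten; this step, one of those counted, lies inside that span. On a further step of the class, the estimate of the reaction energy at B3LYP-D3(BJ)/def2-SVP is the value at B3LYP/def2-SVP less 7.0 kcal/mol, usually to within 1.1 kcal/mol (how far that span reaches from its median); it is the shift's spread that the margin measures: how near either level comes to the true value is another matter. For this step the rule yields -57.6 kcal/mol less 7.0 kcal/mol, that is -64.6 kcal/mol, where B3LYP-D3(BJ)/def2-SVP gives -64.2 kcal/mol, 0.4 kcal/mol away, inside the margin.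

How often such an estimate holds was counted on some computed cases of the class; for further cases it may hold less often.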